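`COC(OC)[C-:4]([CH:5]=[CH2:9])[N+:2](C)=[CH2:7]>>COC(OC)[C:4]1=[CH:5][CH2:9][CH2:7][N:2]1C`

`C[N+:2]([C-:4](c1ccccc1F)[CH:5]=[CH2:9])=[CH2:7]>>C[N:2]1[C:4](c2ccccc2F)=[CH:5][CH2:9][CH2:7]1`

Each of the two reactions drawn here, read from left to right, is a 1,5-electrocyclisation of a C-vinyl azomethine ylide.

The single change between the two structures is the group on C4: the dimethoxymethyl member carries a dimethoxymethyl group there, and the 2-fluorophenyl member carries a 2-fluorophenyl ring. The rest of each reactant is drawn alike. N2 bears a methyl group, a positive formal charge and a double bond to the methylene carbon C7. N2 is also bonded to C4, which bears the negative formal charge and a vinyl group, with C5 joined by a double bond to the methylene end C9. So the chain runs C7, N2, C4, C5, C9, with a methylene carbon at each end. In both members the new bond is C7-C9, and it closes the ring. In the same step N2-C7 drops to a single bond, C5-C9 drops to a single bond, and C4-C5 rises to a double bond. The changed group sits on C4, in the middle of the chain: C4 is one end of the bond that rises to a double bond, and it stands two bonds from each of C7 and C9. Each product has a five-membered ring with one nitrogen and no formal charges. There the group stays on C4, which is double-bonded to C5 and single-bonded to N2, and N2 keeps its methyl group.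

The numbers compared are electronic energies at B3LYP-D3(BJ)/def2-SVP; a gap is called only where it is larger than 1.0 kcal/mol; the two barriers have one kind of zero: the reactant at its lowest located minimum; one set of geometries, from the gas phase, serves both media.

In the gas phase, the dimethoxymethyl member has a barrier of 11.4 kcal/mol and the 2-fluorophenyl member one of 12.0 kcal/mol: 0.6 kcal/mol apart, and so too close to call.

In a conductor-like polarizable continuum model of acetonitrile the calculation gives 10.7 kcal/mol for the dimethoxymethyl member and 11.8 kcal/mol for the 2-fluorophenyl member, a gap of 1.1 kcal/mol with the dimethoxymethyl member as the lower.

The change from the gas phase to the conductor-like model of acetonitrile moves the dimethoxymethyl member's barrier by -0.7 kcal/mol and the 2-fluorophenyl member's by -0.2 kcal/mol; with its sign, as the 2-fluorophenyl member's barrier less the dimethoxymethyl member's, the gap reads +0.6 kcal/mol and then +1.1 kcal/mol: a move of 0.5 kcal/mol.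

Among 123 counted pairs that 79 reactions of the class form, a barrier's move has a median size of 0.3 kcal/mol, a gap's move one of 0.2 kcal/mol, and eight of ten gaps move by no more than 1.0 kcal/mol; 61 of the pairs have a gap that is called in the gas phase: in the conductor-like model of acetonitrile the order is kept in 44 of these, turned round in none and too close to call in 17; this pair is among those counted.

With a further pair of the class in view, what the gap is in the gas phase serves as the estimate in the conductor-like model of acetonitrile, and 1.0 kcal/mol is what eight of ten keep within; against a gap's 0.2 kcal/mol, a barrier's own median move is 0.3 kcal/mol: more, but not twice as much; how true the continuum model is lies outside these numbers.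

With 0.5 kcal/mol, the move of this pair's gap lies within the 1.0 kcal/mol that eight of ten keep; too close to call in the gas phase, the pair's order is called in the conductor-like model of acetonitrile: the dimethoxymethyl member has the lower barrier.

How often such an estimate holds was counted on some computed cases of the class; for further cases it may hold less often.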